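`[H]/N=[C:5]1/C[NH:9][C:1](O)=[C:2]1N`

The bonds that change in this fragmentation lie in a ring of four atoms: N9, C1, C2 and C5. In the reactant `[H]/N=[C:5]1/C[NH:9][C:1](O)=[C:2]1N` these four belong to a five-membered ring, whose fifth member is a methylene group linking C5 and N9. C5 carries an exocyclic imine nitrogen, C1 a hydroxyl group and C2 an amino group. The full transformation is `[H]/N=[C:5]1/C[NH:9][C:1](O)=[C:2]1N>>[H]/N=[C:5]1/C[NH:9]1.N[C:2]#[C:1]O`. Reading the drawn structures, three events are required. N9-C5 forms, which closes a three-membered ring out of N9, the methylene carbon and C5. C2-C5 breaks and N9-C1 breaks, which releases C1 and C2 as a separate two-carbon fragment, `N[C:2]#[C:1]O`. The remaining product is `[H]/N=C1/CN1`. The C1-C2 bond, drawn double in the reactant, rises to a triple bond in the released fragment.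

Several questions are open from the structures alone. Do the three changes at single bonds occur in one motion, or does one of them trail the others? Where on the path does the transition state lie? How high is the barrier for a fragmentation that passes through a four-membered arrangement of this kind?

Two conventions are needed for what comes next. For the electronic descriptors, by bond order is meant the Wiberg bond order in the IAO basis, by charge the IAO charge. For the energies, what follows is electronic energy at B3LYP-D3(BJ)/def2-SVP in the gas phase wherever nothing else is named, with each barrier counted from the minimum at the reactant end of the path.

The place to look near the reactant end is the pair of atoms N9 and C5, which share no bond in the drawn reactant, and beside it the two ring bonds that are to be given up. The calculation gives the following state of the molecule: 24% into the stretch of the path in which the bonds change, the electronic energy at B3LYP-D3(BJ)/def2-SVP in the gas phase stands at 51.7 kcal/mol above the minimum at the reactant end of the path; N9-C5 is 2.05 Å long (bond order 0.11), C2-C5 is 1.50 Å long (0.96), N9-C1 is 1.64 Å long (0.88).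

The question of sequence can now be put to the two breaking bonds and the forming one. As the calculation has it, along the path N9-C5 changes before C2-C5. Likewise, along the path N9-C1 changes before C2-C5. On the overall form of the profile, the path runs in two stages through a single transition state, with no minimum between them.

The position of the saddle point is the next matter, and according to the calculation the transition state comes at 55% of the stretch of the path in which the bonds change. Its height is what the calculation gives as a barrier in electronic energy above the minimum at the reactant end of the path at B3LYP-D3(BJ)/def2-SVP in the gas phase that comes to 119.5 kcal/mol. A single-point evaluation on the same geometry yields a barrier in electronic energy above the minimum at the reactant end of the path at ωB97M-V/def2-TZVP//B3LYP-D3(BJ)/def2-SVP in the gas phase that comes to 122.2 kcal/mol.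

What remains is the far end of the stretch, where the point of interest is the contact between C2 and C5 and the state of the new three-membered ring. There the calculation finds that 100% into the stretch of the path in which the bonds change, the electronic energy at B3LYP-D3(BJ)/def2-SVP in the gas phase stands at 103.2 kcal/mol above the minimum at the reactant end of the path; N9-C5 is 1.39 Å long (bond order 1.06), C2-C5 is 2.32 Å long (0.12), N9-C1 is 2.92 Å long (0.00).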